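Look first at what is drawn: `FC(F)(F)[S@@:7](=[O:4])[S:9][CH2:5]c1ccccc1` and `Fc1c(F)c(F)c([S@:7](=[O:4])[S:9][CH2:5]c2ccccc2)c(F)c1F`. In both, a benzyl group sits on S9, S9 is bonded to S7, and S7 carries the doubly bonded oxygen O4. The two molecules differ in one group, the one on S7: trifluoromethyl in the first, pentafluorophenyl in the second.

The step, drawn for the trifluoromethyl member, is `FC(F)(F)[S@@:7](=[O:4])[S:9][CH2:5]c1ccccc1>>FC(F)(F)[S:7][OH:4].c1ccc([CH:5]=[S:9])cc1`. O4 takes H5 from C5: H5-C5 breaks, H5-O4 forms and S9-S7 breaks. C5-S9 rises to a double bond and S7-O4 drops to a single bond. Two molecules come out, `[OH:4][S:7]C(F)(F)F` and `S=Cc1ccccc1`. At the transition state the reacting atoms form a ring of five atoms. The changed group sits directly on S7, an atom that loses a bond, and next to O4 stands only S7 between it and the atom that takes the hydrogen.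

What should that group do to the step? The forecaster reasoned that the fragment on S7 would take on negative charge as S9-S7 breaks. It reasoned that a group pulling electrons off S7 should lower the barrier by holding that charge and by weakening S9-S7 in the reactant. The forecaster judged that this effect should outweigh the lost basicity at O4. It expected three fluorines on the carbon attached to S7 to pull harder than the pentafluorophenyl ring. That ring would also give some pull back through weak donation from its pi system. Its ortho fluorines should add a penalty near the forming ring. The forecaster expected the trifluoromethyl member to have the lower barrier. It guessed the size of the gap as well.

Unless something else is named, barriers are counted from the reactant at its lowest located minimum and given in electronic energy, in the gas phase, at ωB97M-V/def2-TZVP//B3LYP-D3(BJ)/def2-SVP. On the ranking of the two members, the blind forecast that the trifluoromethyl member would have the lower barrier holds: the barrier in electronic energy above the reactant at its lowest located minimum at ωB97M-V/def2-TZVP//B3LYP-D3(BJ)/def2-SVP in the gas phase for the pentafluorophenyl member, 28.3 kcal/mol, is higher than that for the trifluoromethyl member, 26.3 kcal/mol. The blind forecast of 2.0 kcal/mol for the gap by which the trifluoromethyl member would lie below the other, both barriers taken in electronic energy above the reactant at its lowest located minimum at ωB97M-V/def2-TZVP//B3LYP-D3(BJ)/def2-SVP in the gas phase, came out exactly right, which counts as a hit. The barrier in electronic energy above the reactant at its lowest located minimum at ωB97M-V/def2-TZVP//B3LYP-D3(BJ)/def2-SVP in the gas phase of the trifluoromethyl member lies 2.0 kcal/mol below that of the pentafluorophenyl member.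

Each member's transition state is next. By bond order is meant the Wiberg bond order in the IAO basis, by charge the IAO charge, at B3LYP-D3(BJ)/def2-SVP. How far along the path does each one stand? The transition state is central in both members.

The changed group stands on S7. The bond to ask about next is S9-S7, and then the two bonds to H5. H5-O4, H5-C5 and S9-S7 are about equally far along at the transition state of the trifluoromethyl member. For S9-S7 in the other member, H5-O4 and S9-S7 are about equally far along at the transition state of the pentafluorophenyl member. Then the hydrogen: at the transition state of the pentafluorophenyl member, H5-C5 and H5-O4 are about equally far along. Set side by side, the two members are about the same in the share of its change in bond order that H5-O4 has made, the share of its change in bond order that H5-C5 has made, the share of its change in bond order that S9-S7 has made, the charge on H5, the charge on C5 and the charge on O4, all at the transition state.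

Charges on the two sulfurs come next. On S7, the atom that carries the changed group, the charge on S7 at the transition state of the pentafluorophenyl member, 0.76 e, is more positive than that at the transition state of the trifluoromethyl member, 0.67 e. The other sulfur appears as S9 with a charge of -0.02 e at the transition state of the trifluoromethyl member, beside S9 with a charge of -0.04 e at the transition state of the pentafluorophenyl member.

At the end of the step, the reaction energy in electronic energy between the separate, relaxed molecules of the two sides at ωB97M-V/def2-TZVP//B3LYP-D3(BJ)/def2-SVP in the gas phase for the trifluoromethyl member, 12.3 kcal/mol, is lower than that for the pentafluorophenyl member, 15.5 kcal/mol. Finally, the barrier in electronic energy above the reactant at its lowest located minimum at B3LYP-D3(BJ)/def2-SVP in the gas phase for the pentafluorophenyl member, 17.5 kcal/mol, is higher than that for the trifluoromethyl member, 14.6 kcal/mol.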